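The forecaster could see the drawn structures, the bonds that change, the level and the medium, and it could see none of the calculated numbers. The step in front of it was this: `COC(OC)[C@H]1C[C@@H:2]2[N:7]=[N:6][C@H:9]1[CH:4]=[N:3]2>>COC(OC)[C@H]1C[CH:2]=[N:3][CH:4]=[CH:9]1.[N:6]#[N:7]`. The step drawn here, read from left to right, is a retro-Diels-Alder loss of dinitrogen from the bicyclic adduct of an azine and an alkene.

Read off the drawing, two bonds break: C9-N6 and N7-C2. The atoms N6 and N7 leave as dinitrogen. C2 carries N3 and the ring methylene, while C9 carries C4 and the ring carbon with the dimethoxymethyl group. In the reactant N3 and C4 share a double bond. In the product N3-C4 drops to a single bond, and C2-N3 and C9-C4 each rise to a double bond. What remains is a six-membered ring holding one nitrogen.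

The forecaster reasoned that the step would release a great deal of energy, since a stable triple-bonded molecule leaves and a conjugated ring forms. That much driving force should put the transition state early on the path. Both breaking bonds should then be stretched only part of the way at that point. The forecaster argued, mistakenly, that the lone pair on N3 would help the new double bond at C2; that lone pair lies in the plane of the imine, outside the π system. N7-C2 was thought to be the weaker bond, and it should stretch a little further than C9-N6. As for the climb, the forecaster judged that this bridged ring should give up its nitrogen readily. The extra conjugation in the product should keep the barrier toward the low end of the range it had in mind.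

Now to the computed structures, starting with the carbon-nitrogen bond at C9. The optimised reactant has a C9-N6 distance of 1.51 Å at the reactant end of the path, and the saddle point has a C9-N6 distance of 1.85 Å at the transition state. The forecast of 2.02 Å for C9-N6 turned out 0.17 Å too long. The bond at C2 comes next. Here the reactant has an N7-C2 distance of 1.51 Å at the reactant end of the path, and the saddle point has an N7-C2 distance of 1.80 Å at the transition state. The forecast of 2.10 Å for N7-C2 turned out 0.30 Å too long.

Distances alone leave open how far the bonding has moved, so the bond orders come in here. Charges are IAO charges and bond orders are Wiberg bond orders in the IAO basis, at B3LYP-D3(BJ)/def2-SVP. The saddle point has C9-N6 with a bond order of 0.56 at the transition state and N7-C2 with a bond order of 0.58. Around the ring the same structure shows C9-C4 with a bond order of 1.26, C2-N3 with a bond order of 1.28 and N3-C4 with a bond order of 1.57. The departing pair of nitrogens has N6-N7 with a bond order of 2.34. Set against the two ends of the path, C9-N6 stands at 40% of its change in bond order, and N7-C2 stands at 37% of its change in bond order. The two breaking bonds have made 39% of their change in bond order on average. The blind forecast that the transition state would be early holds: the transition state is early. Followed from start to finish, along the path C9-N6 and N7-C2 change together, and the path runs in one stage.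

Next come the charges on the atoms of one breaking bond. The reactant has C9 with a charge of -0.08 e at the reactant end of the path, and the saddle point has C9 with a charge of -0.11 e at the transition state. For its nitrogen partner, the reactant has N6 with a charge of -0.10 e at the reactant end of the path, and the saddle point has N6 with a charge of -0.06 e at the transition state.

That leaves the energy, which a chemist planning a reaction wants to see. The level is ωB97M-V/def2-TZVP//B3LYP-D3(BJ)/def2-SVP in the gas phase, the energies are given in electronic energy and a barrier is counted from the minimum at the reactant end of the path, unless something else is named. For the step from end to end, the calculation arrives at a -34.5 kcal/mol reaction energy in electronic energy between the minima at the two ends of the path at ωB97M-V/def2-TZVP//B3LYP-D3(BJ)/def2-SVP in the gas phase. Now the climb to the saddle point, across the functionals tried. The barrier in electronic energy above the minimum at the reactant end of the path in the gas phase, always with the saddle point and the minima on both sides as optimised at B3LYP-D3(BJ)/def2-SVP, comes to 7.6 kcal/mol at B3LYP-D3(BJ)/def2-SVP, 6.3 kcal/mol at B3LYP-D3(BJ)/def2-TZVP, 9.9 kcal/mol at M06-2X/6-311+G(d,p), 11.3 kcal/mol at ωB97X-D/def2-TZVP and 11.0 kcal/mol at ωB97M-V/def2-TZVP. The blind forecast of 23.0 kcal/mol for the barrier in electronic energy above the minimum at the reactant end of the path at ωB97M-V/def2-TZVP//B3LYP-D3(BJ)/def2-SVP in the gas phase turned out 12.0 kcal/mol too high.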